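What the forecaster could see in this case was a drawing of the step and a list of the bonds that change. It could see no number of the calculation, no energy and no length. The step as drawn is `C(NCC)(Nc1sc2c(n1)cc(cc2-c1ccccn1)-c1cnc([C@:9](C)([CH2:5]O)[O:2][C:7](C)=[O:6])nc1)=O>>C(C)NC(=O)Nc1nc2cc(cc(c2s1)-c1ccccn1)-c1cnc(/[C:9](C)=[CH:5]\O)nc1.[C:7](=[O:2])(C)[OH:6]`. The reaction is a loss of acetic acid from an acetate. In the reactant C9 carries a methyl group, a ring with two nitrogens, the acetate oxygen O2 and C5, and C5 carries a hydroxyl group and H5. The other oxygen of the acetate, O6, is double-bonded to C7. Two bonds break, C9-O2 and C5-H5, and one forms, O6-H5. In the products C9 and C5 are joined by a double bond, and the acetate has become acetic acid, with O2-C7 now a double bond and C7-O6 a single bond.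

The forecaster pictured O6 reaching over to take H5 from C5 in a cyclic transition state. It reasoned that C9-O2 would stretch well ahead of the hydrogen transfer. The forecaster expected partial cationic character on C9 and partial anionic character on the acetate. It argued that a tertiary C9 would normally lower the barrier. The forecaster judged that the electron-poor ring on C9 would offer poor support for positive charge. It thought this would cancel part of the tertiary benefit. It expected a transition state less ionic than in a plain tertiary alkyl acetate. The forecaster thought the hydroxyl group on C5 would slightly acidify H5. It expected C9-O2 to stretch somewhat less than in a very ionic tertiary case. It expected a moderate stretch in C5-H5. The forecaster concluded with one figure for the barrier and one length for each stretching bond.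

The source of geometries and energies is OrbMol v2, which is a neural network potential. The potential approximates ωB97M-V with def2-TZVPD. A small network trained on like steps at the potential's target DFT level corrected each electronic energy. Throughout, barriers start from the minimum at the start of the path, as gas-phase free energy (low modes treated after Grimme, 298 K, 1 atm). The step comes with an energy of reaction of -7.0 kcal/mol from one end of the path to the other, where the products lie together as one complex. How high does the step stand? The computed profile has a 43.0 kcal/mol barrier; the blind forecast of 41.0 kcal/mol for the barrier turned out 2.0 kcal/mol too low. The path began from a single starting conformer.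

How far have the bonds changed at the saddle point? Bond orders are Wiberg's, from GFN2-xTB. The acetate unit shows a bond order of 1.44 for C7-O6 at the transition state beside a bond order of 1.47 for O2-C7. Between C9 and C5 the structure has a bond order of 1.27 for C9-C5. The three bonds drawn as forming or breaking carry a bond order of 0.25 for O6-H5, a bond order of 0.23 for C9-O2 and a bond order of 0.55 for C5-H5.

Lengths come next. The new bond appears as O6-H5 at 1.47 Å at the saddle point and as O6-H5 at 0.98 Å in the path's last minimum. For the bond between C9 and the acetate oxygen, the optimised structures give a C9-O2 distance of 1.45 Å at the path's reactant end and C9-O2 at 2.14 Å in the transition state. The guess of 2.15 Å for C9-O2 lay 0.01 Å too long. For the hydrogen on C5 the corresponding pair is C5-H5 at 1.09 Å at the path's start and C5-H5 at 1.24 Å at the saddle. The guess of 1.28 Å for C5-H5 came out 0.04 Å too long. Thermal terms come from the uncorrected potential.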